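In `CC(C)(c1cccc(C(F)(F)F)c1)[C:4]#[CH:7].Cl[B:8](Cl)[Cl:6]>>CC(C)(c1cccc(C(F)(F)F)c1)/[C:4](=[CH:7]/[Cl:6])[B:8](Cl)Cl`, the bonds to be made are C4-B8 and C7-Cl6, and the bond to be broken is B8-Cl6.

The step drawn here, read from left to right, is a haloboration of an alkyne, boron and the halogen adding to one side over four centres.

What are the two molecules on the left? One is a terminal alkyne with a triple bond between C4 and C7. The hydrogen stands on C7, and C4 is attached to a quaternary carbon that bears two methyl groups and a benzene ring; that ring has a trifluoromethyl group in the meta position. The other molecule is boron trichloride, and Cl6 is one of the three chlorine atoms on B8.

What stands on the right? There is one molecule, an alkenyl dichloroborane, and C4-C7 is a double bond in it.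

Which carbon takes which atom? Boron goes to C4, the internal alkyne carbon, next to the quaternary centre. Chlorine goes to C7, the terminal carbon, which now bears both Cl6 and the hydrogen.

How is the double bond drawn? B8 and Cl6 stand on the same side of C4-C7. The quaternary carbon and the hydrogen on C7 stand on the opposite side.

The level is B3LYP-D3(BJ)/def2-SVP in the gas phase, for geometries and harmonic frequencies too; in this class two molecules become one; for both reaction energies the reactant side's energy is taken off the product side's: a difference between the separate, relaxed molecules of the two sides; each species counts as an ideal gas at 1 atm, 298.15 K; what is called the entropy term is minus the temperature times the change of entropy: plus where entropy is lost, minus where it is gained.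

A correction of +15.2 kcal/mol leads from this step's reaction energy of -20.2 kcal/mol in electronic energy to -5.0 kcal/mol in free energy.

+12.8 kcal/mol is the entropy term by itself: two freely moving molecules have become one, which trades translation and rotation for vibration; beside the entropy term stands +2.4 kcal/mol of zero-point energy and thermal enthalpy.

Across all classes, over 30,148 computed steps in which two molecules become one (none larger than 28 non-hydrogen atoms), the middle one of the corrections is +18.1 kcal/mol; four in five stay between +16.0 kcal/mol and +19.8 kcal/mol; a step of an unknown class can go by the rule by the count of molecules: add 18.1 kcal/mol to its electronic reaction energy, with a margin of 2.1 kcal/mol. That margin comes from the classes counted, most of them cycloadditions, and does not hold for every class: many steps that join two molecules add only about 15 kcal/mol.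

For the 87 steps counted in this class alone the correction has a median of +13.9 kcal/mol and spans +12.8 kcal/mol to +15.1 kcal/mol in four cases of five; this step's own correction lies over that range.

The reaction energy in free energy of a further step of this class is estimated as its electronic reaction energy plus 13.9 kcal/mol, the margin being 1.2 kcal/mol, that range's farthest reach from its median, which covers at least four in five of the counted steps; such a margin covers the correction alone and says nothing of how accurate either reaction energy is.

On this step the rule by the count of molecules gives -2.1 kcal/mol against -5.0 kcal/mol computed: 2.9 kcal/mol apart, outside the count's margin of 2.1 kcal/mol.

By the class's rule the estimate is -20.2 kcal/mol plus 13.9 kcal/mol, or -6.3 kcal/mol: a gap of 1.3 kcal/mol to the computed -5.0 kcal/mol, outside that rule's margin of 1.2 kcal/mol; of the two the class's rule lands nearer.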